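`COC(=O)[N-:4]/[N+:9](C)=[N:1]/C.Cl[C:3]#[CH:5]>>COC(=O)[N:4]1[N:9](C)[N:1](C)[CH:5]=[C:3]1Cl`

`C/[N:1]=[N+:9](\C)[N-:4]C(=O)C(F)(F)F.Cl[C:3]#[CH:5]>>C[N:1]1[N:9](C)[N:4](C(=O)C(F)(F)F)[C:3](Cl)=[CH:5]1`

Each of the two reactions drawn here, read from left to right, is a 1,3-dipolar cycloaddition of an azimine to an alkyne.

One group separates the methoxycarbonyl member from the trifluoroacetyl member: the group on N4. In the methoxycarbonyl member, the carbonyl carbon attached to N4 carries a methoxy group; in the trifluoroacetyl member, that carbonyl carbon carries a trifluoromethyl group. The rest of the azimine is the same in both. It is a chain of three nitrogens. N1 carries a methyl group and is double-bonded to N9, which carries a second methyl group and a formal positive charge. N9 is singly bonded to N4, which holds the formal negative charge. The alkyne in both reactions is chloroacetylene, with the chlorine on C3 and the hydrogen on C5. Two bonds form, N1-C5 and N4-C3, and no bond breaks as drawn. N1-N9 drops to a single bond, and C5-C3 drops to a double bond. The varied group sits directly on N4, an atom that gains a bond. Each product is a neutral five-membered ring of three nitrogens and two carbons, and its member's group stays on the ring nitrogen N4.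

Both members' barriers are counted from the separated molecules; gaps of 1.0 kcal/mol or less are left uncalled; electronic energy and the gas phase hold for every barrier here; the geometries come from B3LYP-D3(BJ)/def2-SVP for both levels.

The barriers at B3LYP-D3(BJ)/def2-SVP are 7.1 kcal/mol for the methoxycarbonyl member and 8.3 kcal/mol for the trifluoroacetyl member; between the two lies a gap of 1.2 kcal/mol, the methoxycarbonyl member being the lower.

At B3LYP-D3(BJ)/def2-TZVP one finds a barrier of 11.4 kcal/mol for the methoxycarbonyl member and of 13.4 kcal/mol for the trifluoroacetyl member; between the two lies a gap of 2.0 kcal/mol, the methoxycarbonyl member being the lower.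

The change from B3LYP-D3(BJ)/def2-SVP to B3LYP-D3(BJ)/def2-TZVP moves the methoxycarbonyl member's barrier by +4.3 kcal/mol and the trifluoroacetyl member's by +5.1 kcal/mol; taken as the trifluoroacetyl member's barrier less the methoxycarbonyl member's, the gap is +1.2 kcal/mol at B3LYP-D3(BJ)/def2-SVP and +2.0 kcal/mol at B3LYP-D3(BJ)/def2-TZVP, a move of 0.8 kcal/mol.

Among 532 counted pairs that 359 reactions of the class form, barriers move by 5.1 kcal/mol in the median, gaps by 0.6 kcal/mol, each taken without its sign; in eight of ten pairs the gap moves by 1.4 kcal/mol at most; counted over the 355 pairs whose gap is called at B3LYP-D3(BJ)/def2-SVP: the same order at B3LYP-D3(BJ)/def2-TZVP in 311, the other order in none, too close to call in 44; this pair is one of those counted.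

If a further pair of this class is in question, the gap at B3LYP-D3(BJ)/def2-TZVP is estimated as the gap at B3LYP-D3(BJ)/def2-SVP, plus or minus 1.4 kcal/mol in eight cases of ten; a barrier by itself moves by 5.1 kcal/mol in the median, at least twice as far as a gap (0.6 kcal/mol); these numbers leave aside how near either level comes to the truth.

Here the gap moves by 0.8 kcal/mol and so lies within the 1.4 kcal/mol that eight of ten keep; the pair's order holds: the methoxycarbonyl member has the lower barrier at B3LYP-D3(BJ)/def2-SVP and at B3LYP-D3(BJ)/def2-TZVP.

How often such an estimate holds was counted on some computed cases of the class; for further cases it may hold less often.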